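`CC[S@@:7]([CH2:4][CH3:6])=[N:9]S(=O)(=O)c1c(F)c(F)c(F)c(F)c1F`

S7 of `CC[S:7]([CH2:4][CH3:6])=[N:9]S(=O)(=O)c1c(F)c(F)c(F)c(F)c1F` carries two ethyl groups and is doubly bonded to N9, and N9 bears a sulfonyl group with a pentafluorophenyl ring on it. C4 is the methylene carbon of one ethyl group on S7, and C6 is the methyl end of that group, with H6 among its hydrogens. The reaction as drawn is `CC[S@@:7]([CH2:4][CH3:6])=[N:9]S(=O)(=O)c1c(F)c(F)c(F)c(F)c1F>>[CH2:6]=[CH2:4].CC[S:7][NH:9]S(=O)(=O)c1c(F)c(F)c(F)c(F)c1F`. As drawn, from left to right, this step is a syn elimination of a sulfilimine over five centres, the nitrogen taking the beta hydrogen, giving an alkene and a sulfenamide. Read from the drawing, H6-N9 forms while H6-C6 and C4-S7 break, and C6-C4 rises to a double bond. S7 is left with one ethyl group and a single bond to N9.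

The forecaster reasoned that the pentafluorophenylsulfonyl group would make N9 a poorer base than a simple sulfilimine nitrogen and would raise the barrier somewhat. It argued that a sulfur-nitrogen double bond should be weaker and more polarized than a sulfur-oxygen one (a mistake as to polarity, since the bond to oxygen is generally the more polar), and that sulfilimines should eliminate more easily than sulfoxides. The forecaster concluded that the barrier should lie somewhat below the sulfoxide range. The forecaster pictured two sigma bonds traded for a carbon-carbon pi bond and a new bond from nitrogen to its hydrogen. The forecaster concluded that the reaction energy should be positive but kept from being strongly uphill by H6-N9 and the sulfonyl group.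

The height of a saddle point depends on which energy is quoted and on where the count begins. What follows is electronic energy at ωB97M-V/def2-TZVP on geometries from B3LYP-D3(BJ)/def2-SVP in the gas phase, with each barrier counted from the reactant at its lowest located minimum, wherever nothing else is named. On that footing the calculation gives a barrier of 35.1 kcal/mol in electronic energy above the reactant at its lowest located minimum at ωB97M-V/def2-TZVP//B3LYP-D3(BJ)/def2-SVP in the gas phase. The blind forecast of 28.0 kcal/mol for the barrier in electronic energy above the reactant at its lowest located minimum at ωB97M-V/def2-TZVP//B3LYP-D3(BJ)/def2-SVP in the gas phase was 7.1 kcal/mol too low.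

The next kind of energy brings a barrier of 31.3 kcal/mol in electronic energy with zero-point energy above the reactant at its lowest located minimum at ωB97M-V/def2-TZVP//B3LYP-D3(BJ)/def2-SVP in the gas phase. Enthalpy comes next, with a barrier of 31.1 kcal/mol in enthalpy above the reactant at its lowest located minimum at ωB97M-V/def2-TZVP//B3LYP-D3(BJ)/def2-SVP in the gas phase. The harmonic treatment then shows a barrier of 31.4 kcal/mol in free energy (harmonic, 1 atm) above the reactant at its lowest located minimum at ωB97M-V/def2-TZVP//B3LYP-D3(BJ)/def2-SVP in the gas phase. At B3LYP-D3(BJ)/def2-SVP in the gas phase, free energy (harmonic, 1 atm) in place of electronic energy lowers the barrier, counted from the reactant at its lowest located minimum, by 3.7 kcal/mol. Treating the low modes after Grimme gives a barrier of 31.4 kcal/mol in free energy (low modes after Grimme, 1 atm) above the reactant at its lowest located minimum at ωB97M-V/def2-TZVP//B3LYP-D3(BJ)/def2-SVP in the gas phase.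

The last choice among these kinds is the standard state. The standard state of a free energy for a dissolved species is the fixed concentration at which that species is taken to stand, in place of a fixed gas pressure. Moved to that footing, the harmonic treatment gives a barrier of 31.4 kcal/mol in free energy (harmonic, 1 M) above the reactant at its lowest located minimum at ωB97M-V/def2-TZVP//B3LYP-D3(BJ)/def2-SVP in the gas phase. The treatment of the low modes gives a barrier of 31.4 kcal/mol in free energy (low modes after Grimme, 1 M) above the reactant at its lowest located minimum at ωB97M-V/def2-TZVP//B3LYP-D3(BJ)/def2-SVP in the gas phase.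

One more starting point remains, the end of the path itself. From there the climb comes out as a barrier of 35.1 kcal/mol in electronic energy above the minimum at the reactant end of the path at ωB97M-V/def2-TZVP//B3LYP-D3(BJ)/def2-SVP in the gas phase.

The step has a 4.2 kcal/mol reaction energy in electronic energy between the minima at the two ends of the path at ωB97M-V/def2-TZVP//B3LYP-D3(BJ)/def2-SVP in the gas phase. The path shows a -3.9 kcal/mol reaction energy in electronic energy between the minima at the two ends of the path at B3LYP-D3(BJ)/def2-SVP in the gas phase. The calculation adds a 7.8 kcal/mol reaction energy in electronic energy between the separate, relaxed molecules of the two sides at ωB97M-V/def2-TZVP//B3LYP-D3(BJ)/def2-SVP in the gas phase. The blind forecast of 8.0 kcal/mol for the reaction energy in electronic energy between the separate, relaxed molecules of the two sides at ωB97M-V/def2-TZVP//B3LYP-D3(BJ)/def2-SVP in the gas phase was 0.2 kcal/mol too high, which counts as a hit.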